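Let us put the two structures on the board, `[H]/N=C1/CCC(C)=C1C` on the left and `CC(=C=N)C1(C)CC1` on the right, and begin where the forecaster began. The forecaster pictured the step as a saturated ring carbon wandering from one end of a three-carbon unsaturated unit to the other. It reasoned that the electrons of the old bond would spread through that unit, so that the migrating carbon should hang between both ends at the saddle point.

We can read the bookkeeping straight off the labelled drawing, `[H]/N=[C:8]1\[C:6](C)=[C:3](C)C[CH2:1]1>>C[C:6]([C:3]1(C)C[CH2:1]1)=[C:8]=N`. C1 is a ring methylene carbon attached to the imine carbon C8. C8 is joined to C6, and C6 is doubly bonded to C3; each of these two carries a methyl group. On the way to the product, C1-C8 breaks and C1-C3 forms. The five-membered ring is gone, and a three-membered ring stands in its place. As drawn, C6-C3 drops to a single bond and C8-C6 rises to a double bond, so C8 ends up doubly bonded on both sides, to C6 and to nitrogen.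

Now the energetic side of the forecast. The forecaster thought that such a shift would find no easy cyclic route, and it expected no real help from the methyl groups. It judged that the product should lie above the reactant, since the larger ring gives way to the small one and the imine becomes a cumulated unit. From that the forecaster inferred that the saddle point should look like the product, with the new bond well on and the old one stretched. The forecaster concluded that the barrier would be large, that the transition state would be late, and that the old bond would be the longer of the two there.

What does the calculation make of the geometry? At the saddle point the reacting atoms C1, C8, C6 and C3 close a ring of four atoms. We start with the new bond, where the optimised structure has a C1-C3 distance of 2.06 Å at the transition state, to be set beside a C1-C3 distance of 1.51 Å at the product end of the path. The blind forecast of 2.10 Å for C1-C3 at the transition state came out 0.04 Å too long, which counts as a hit. For the old bond we find a C1-C8 distance of 1.52 Å at the reactant end of the path and then a C1-C8 distance of 2.30 Å at the transition state. On this second distance, the forecast of 2.25 Å for C1-C8 came out 0.05 Å too short, which counts as a hit.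

Next we ask how high the saddle point stands, and for that we need a convention: the level is ωB97M-V/def2-TZVP//B3LYP-D3(BJ)/def2-SVP in the gas phase and the energies are given in electronic energy, unless something else is named; a barrier is counted from the minimum at the reactant end of the path. The end points of the path are separated by a reaction energy in electronic energy between the minima at the two ends of the path at ωB97M-V/def2-TZVP//B3LYP-D3(BJ)/def2-SVP in the gas phase that comes to 39.1 kcal/mol. The climb itself comes out as a barrier in electronic energy above the minimum at the reactant end of the path at ωB97M-V/def2-TZVP//B3LYP-D3(BJ)/def2-SVP in the gas phase that comes to 96.3 kcal/mol. As for that height, the blind forecast of 55.0 kcal/mol for the barrier in electronic energy above the minimum at the reactant end of the path at ωB97M-V/def2-TZVP//B3LYP-D3(BJ)/def2-SVP in the gas phase came out 41.3 kcal/mol too low.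

What remains is where along the path this point lies. A word on the measures we use: the bond orders are of Wiberg's kind, in the IAO basis and the charges are IAO charges, at B3LYP-D3(BJ)/def2-SVP. In those terms C1-C3 has covered 51% of the way to its product bond order at the transition state, and C1-C8 has covered 68% of the way to its product bond order. The two bonds of the backbone show a bond order of 1.53 for C8-C6 and a bond order of 1.23 for C6-C3. Over the pair that is made and unmade, the two forming and breaking bonds have made 59% of their change in bond order on average. The blind forecast that the transition state would be late does not hold: this is a central transition state.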